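What changes between the atoms when these two molecules meet in `CC/[CH:7]=[S+:3]/[O-:2].COC(=O)[C:5]#[C:9]C(F)(F)F>>CC[C@H:7]1[S:3][O:2][C:9](C(F)(F)F)=[C:5]1C(=O)OC`, and how high is the barrier of that step?

Start with the groups on the reacting atoms. In `CC/[CH:7]=[S+:3]/[O-:2]`, C7 bears an ethyl group and one hydrogen and is double-bonded to S3. S3 carries a formal positive charge and is bonded to O2, which carries a formal negative charge; neither S3 nor O2 bears a carbon group. In `COC(=O)[C:5]#[C:9]C(F)(F)F`, a triple bond joins C5 and C9. C5 bears the methyl ester group, attached through its carbonyl carbon, and C9 bears the trifluoromethyl group.

As drawn, from left to right, this step is a 1,3-dipolar cycloaddition of a sulfine (a thiocarbonyl oxide) to an alkyne.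

Three atoms of the first molecule, C7, S3 and O2, take part, along with the two alkyne carbons of the second, C5 and C9. Two bonds form. C7-C5 joins the carbon with the ethyl group to the carbon with the ester group, and O2-C9 joins the oxygen to the carbon with the trifluoromethyl group. As drawn, the pairing is C5 with C7 and C9 with O2, and the reverse pairing does not appear in this step. C7-S3 drops to a single bond, and C5-C9 drops from a triple to a double bond.

What is new in `CC[C@H:7]1[S:3][O:2][C:9](C(F)(F)F)=[C:5]1C(=O)OC` is a neutral ring of five atoms, with the formal charges on S3 and O2 gone. C7 now has four different neighbours and is drawn with a defined configuration.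

Gas phase, electronic energies, barriers from the complex of the two partners; the geometries come from B3LYP-D3(BJ)/def2-SVP. The two molecules first bind to a complex that lies 9.2 kcal/mol below them at B3LYP-D3(BJ)/def2-SVP; from the separated molecules the saddle point stands at 1.4 kcal/mol: the barriers here count from the complex, where the climb starts. Keep basis-set superposition in mind: with a double-zeta basis, partners that sit close use each other's basis functions, so the complex and the saddle point both come out a few kcal/mol too low relative to the separated molecules. This step's barrier is 10.6 kcal/mol at B3LYP-D3(BJ)/def2-SVP and 16.1 kcal/mol at B3LYP-D3(BJ)/def2-TZVP: it moves by +5.5 kcal/mol. Of its class 613 steps are computed alike: for them that move has a median of +5.1 kcal/mol, and eight of ten lie between +3.9 kcal/mol and +6.0 kcal/mol: this step lies inside that span. In eight of ten or more of these steps the class's median, added to the barrier at B3LYP-D3(BJ)/def2-SVP, gave the barrier at B3LYP-D3(BJ)/def2-TZVP to within 1.2 kcal/mol: on a next step of the class computed alike allow for that much. For this step too the sum came within the allowance: 15.7 kcal/mol, 0.4 kcal/mol from its barrier at B3LYP-D3(BJ)/def2-TZVP; without the median added the miss is 5.5 kcal/mol; this step is itself among the 613 steps counted.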